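Start from the drawing, `C[C:3](=O)[NH:6]/[CH:2]=[N:4]\O>>[H]/[N:6]=[CH:2]/[N:4](O)[C:3](C)=O`, and ask what has to be known. The forecaster thought of an acyl transfer within one molecule, in which C3 would leave N6 and attach to N4.

The drawing itself gives the frame. C2 is bonded to both N6 and N4, so the three atoms make a chain. C3, the carbonyl carbon of the acetyl group, stands on N6 on the left and on N4 on the right. C3-N4 forms and N6-C3 breaks, while N6-C2 rises to a double bond and C2-N4 drops to a single bond. The hydroxyl group stays on N4 on both sides.

What would such a shift cost? The forecaster reasoned that the migration would have to pass through a ring of four atoms: C3, N6, C2 and N4. It expected the carbonyl carbon to reach both nitrogen lone pairs through a pinched geometry with poor overlap. It reasoned, mistakenly, that the lone pair of N4 would be partly tied up in the double bond at the outset; an oxime nitrogen's lone pair in fact lies in the plane, orthogonal to the π bond. It also expected the link between N6 and the carbonyl to be sacrificed. The forecaster concluded that the barrier should carry all of these costs.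

And what would the crossing point look like? The forecaster pictured a delocalized chain over N6, C2 and N4, bridged by C3. It reasoned that both ends keep an acyl group on a nitrogen, so the transition state should be central. It expected C3 to be partly bound to both nitrogens. It expected the forming bond to be slightly longer than the breaking one.

Three things now need checking: the barrier, the two partial bonds, and how far each has come. Energies need a convention: the level is ωB97M-V/def2-TZVP//B3LYP-D3(BJ)/def2-SVP in the gas phase and the energies are given in electronic energy, unless something else is named; a barrier is counted from the minimum at the reactant end of the path.

How high is the climb? On the geometries optimised at B3LYP-D3(BJ)/def2-SVP, the saddle point's and those of the minima on both sides, the barrier in electronic energy above the minimum at the reactant end of the path in the gas phase comes to 64.6 kcal/mol at B3LYP-D3(BJ)/def2-SVP, 68.0 kcal/mol at M06-2X/def2-TZVP and 67.1 kcal/mol at ωB97M-V/def2-TZVP. The blind forecast of 39.0 kcal/mol for the barrier in electronic energy above the minimum at the reactant end of the path at ωB97M-V/def2-TZVP//B3LYP-D3(BJ)/def2-SVP in the gas phase was 28.1 kcal/mol too low. For the two ends of the path, the calculation brings a reaction energy of -4.2 kcal/mol in electronic energy between the minima at the two ends of the path at ωB97M-V/def2-TZVP//B3LYP-D3(BJ)/def2-SVP in the gas phase.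

What do the partial bonds measure? For the breaking bond, the optimised structures have N6-C3 measuring 1.41 Å at the reactant end of the path and N6-C3 measuring 2.28 Å at the transition state. The forecast of 1.88 Å for N6-C3 was 0.40 Å too short.

The new bond is the next thing to ask about, and here the geometry shows C3-N4 measuring 2.42 Å. The forecast of 1.95 Å for C3-N4 was 0.47 Å too short. The same bond ends up as C3-N4 measuring 1.39 Å at the product end of the path.

How much bonding remains in each? Here another convention comes in: bond orders are Wiberg bond orders in the IAO basis and charges are IAO charges, at B3LYP-D3(BJ)/def2-SVP. The two bonds of the migration carry a C3-N4 bond order of 0.15 at the transition state and an N6-C3 bond order of 0.19. The chain between the nitrogens has an N6-C2 bond order of 1.29 and a C2-N4 bond order of 1.30.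

Where does the charge go meanwhile? On the nitrogen that gives up the acyl group, the calculation has N6 with a charge of -0.37 e at the reactant end of the path and N6 with a charge of -0.60 e at the transition state. The receiving nitrogen shows N4 with a charge of -0.06 e at the reactant end of the path and N4 with a charge of -0.15 e at the transition state. The migrating carbon shows C3 with a charge of 0.44 e at the reactant end of the path and C3 with a charge of 0.46 e at the transition state.

How far has each bond come on its way? C3-N4 has covered 13% of the way to its product bond order, and N6-C3 has covered 85% of the way to its product bond order. On average the two forming and breaking bonds stand at 49% of their change in bond order. Along the path the bonds change in one stage, and along the path C3-N4 lags behind N6-C3.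

What, then, of the overall look of the crossing point? The blind forecast that the transition state would be central holds: this is a central transition state.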